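`COC(OC)[C@H](C)[c:3]1[n:8][s:1][c:5](=O)[o:2]1`

Each reactant is a five-membered ring closed from C3, N8, S1, C5 and O2, with an exocyclic carbonyl oxygen on C5. C3 carries a saturated carbon that bears a hydrogen and a methyl group. The one change stands on that saturated carbon: a dimethoxymethyl group, an acetal, in `COC(OC)[C@H](C)[c:3]1[n:8][s:1][c:5](=O)[o:2]1`, and a methoxycarbonyl group, an ester, in `COC(=O)[C@@H](C)[c:3]1[n:8][s:1][c:5](=O)[o:2]1`. The changed group therefore sits on no ring atom and one carbon removed from C3. In the reaction, C3-O2 and S1-C5 break, C5-O2 rises to a double bond in carbon dioxide, and C3-N8 ends as the triple bond drawn in `COC(OC)[C@H](C)C#[N+][S-]` and `COC(=O)[C@@H](C)C#[N+][S-]`.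

The forecaster reasoned that the saturated carbon would pass on only an inductive effect. It expected the ester to withdraw a little more density from C3 than the acetal. It thought that this withdrawal would have small leverage, because the transition state should not be strongly polarized at C3. The forecaster concluded that the two barriers should be nearly identical and that the gap between them should be small.

Energies are given in electronic energy at ωB97M-V/def2-TZVP//B3LYP-D3(BJ)/def2-SVP in the gas phase, unless something else is named, and a barrier is counted from the reactant at its lowest located minimum. On the two barriers: the blind forecast that the two barriers would come out about the same does not hold: the barrier in electronic energy above the reactant at its lowest located minimum at ωB97M-V/def2-TZVP//B3LYP-D3(BJ)/def2-SVP in the gas phase for the dimethoxymethyl member, 37.4 kcal/mol, is lower than that for the methoxycarbonyl member, 41.5 kcal/mol. As for the size of the gap, the blind forecast of 0.5 kcal/mol for the gap between the two barriers in electronic energy above the reactant at its lowest located minimum at ωB97M-V/def2-TZVP//B3LYP-D3(BJ)/def2-SVP in the gas phase came out 3.6 kcal/mol too small. Going from one member to the other, the barrier in electronic energy above the reactant at its lowest located minimum at ωB97M-V/def2-TZVP//B3LYP-D3(BJ)/def2-SVP in the gas phase of the methoxycarbonyl member lies 4.1 kcal/mol above that of the dimethoxymethyl member.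

The next place to look is the transition state of each member. The bond orders are of Wiberg's kind, in the IAO basis and the charges are IAO charges, at B3LYP-D3(BJ)/def2-SVP. C3 is the ring atom that bears the side chain. The bonds to ask about are C3-O2, then S1-C5, across the ring. At the transition state of the dimethoxymethyl member, C3-O2 is further along than S1-C5, and C3-O2 is further along than S1-C5 at the transition state of the methoxycarbonyl member. On the position of the saddle point along the path, the transition state is late in both members. The two members are about the same in the share of its change in bond order that C3-O2 has made, the share of its change in bond order that S1-C5 has made, the charge on C3, the charge on S1, the charge on C5 and the charge on O2, all at the transition state.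

Where the step ends is the remaining question, and there the reaction energy in electronic energy between the separate, relaxed molecules of the two sides at ωB97M-V/def2-TZVP//B3LYP-D3(BJ)/def2-SVP in the gas phase for the methoxycarbonyl member, 23.6 kcal/mol, is higher than that for the dimethoxymethyl member, 21.3 kcal/mol. The calculation also has both barriers at the level of the geometries, where the barrier in electronic energy above the reactant at its lowest located minimum at B3LYP-D3(BJ)/def2-SVP in the gas phase for the dimethoxymethyl member, 31.0 kcal/mol, is lower than that for the methoxycarbonyl member, 35.0 kcal/mol.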